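`C[C:9](=[O:2])[CH:3]=[C:8]=[O:6].CC[CH:5]=[O:1]`

To the forecaster, the atom to watch first was C8, the central carbon of the ketene. The reaction as drawn is `C[C:9](=[O:2])[CH:3]=[C:8]=[O:6].CC[CH:5]=[O:1]>>CC[C@H:5]1[O:2][C:9](C)=[CH:3][C:8](=[O:6])[O:1]1`. As drawn, from left to right, this step is a [4+2] cycloaddition of an alpha-oxoketene with a carbonyl compound to a 1,3-dioxin-4-one. Partner A is `C[C:9](=[O:2])[CH:3]=[C:8]=[O:6]`, which bears O2, C3, O6, C8 and C9, and partner B is `CC[CH:5]=[O:1]`, which bears O1 and C5.

What does the drawing settle? Two bonds form, O2-C5 and C8-O1. The product is a six-membered ring that holds two oxygen atoms. C5 carries the ethyl group, C9 carries the methyl group, and O6 stays outside the ring as a carbonyl oxygen on C8.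

Which bond should form ahead of the other? The forecaster reasoned that C8 was the most electrophilic site and that O1 was the natural nucleophile. It reasoned that O2 would be only a weak nucleophile. The forecaster assumed that C5 could accept O2 only once O1 had begun donating into the ketene. In the forecaster's view, C8-O1 should lead and O2-C5 should lag.

How should those two bonds look at the transition state? The forecaster expected C8-O1 to be substantially formed, and it expected O2-C5 to remain long.

How high should the barrier be? The forecaster expected the favourable addition at the ketene and the closing of the ring to keep the barrier from climbing.

Where on the path should the transition state lie? The forecaster concluded that it would be early because one bond should still be unformed and the ketene should be only partly bent.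

What lengths does the calculation give? The optimised transition state has a single imaginary frequency of 115i cm-1. For the bond at the ketene carbon, the calculation has C8-O1 at 1.38 Å at the product end of the path and C8-O1 at 2.14 Å at the transition state. The forecast of 1.80 Å for C8-O1 came out 0.34 Å too short. For the bond at the aldehyde carbon, the optimised structures have O2-C5 at 1.43 Å at the product end of the path and O2-C5 at 2.32 Å at the transition state. The forecast of 2.30 Å for O2-C5 came out 0.02 Å too short, which counts as a hit.

How far have the bonds come? The bond orders are of Wiberg's kind, in the IAO basis and the charges are IAO charges, at B3LYP-D3(BJ)/def2-SVP. In the drawing, C9-C3 gains double-bond character, while O2-C9, C3-C8 and C5-O1 each drop to a single bond. The new bonds appear as C8-O1 with a bond order of 0.18 at the transition state and O2-C5 with a bond order of 0.11. The old framework has C9-C3 with a bond order of 1.15, O2-C9 with a bond order of 1.69 and C5-O1 with a bond order of 1.75. C8-O1 has covered 18% of the way to its product bond order, and O2-C5 has covered 10% of the way to its product bond order. The two forming bonds have made 14% of their change in bond order on average, with a synchronicity of 0.74 at the transition state. The blind forecast that the transition state would be early holds: the saddle point is early.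

How much charge passes between the partners? Partner B has given up 0.06 e of charge at the transition state, and partner A has taken up 0.06 e of charge at the transition state.

What does it cost to reach this geometry? The level is ωB97M-V/def2-TZVP//B3LYP-D3(BJ)/def2-SVP in the gas phase and the energies are given in electronic energy, unless something else is named; a barrier is counted from the complex of the two partners. The electronic distortion energy of partner A at B3LYP-D3(BJ)/def2-SVP in the gas phase, 10.6 kcal/mol, is larger than that of partner B, 2.8 kcal/mol. Against this stands an electronic interaction energy of -15.8 kcal/mol between the two distorted partners at the transition state at B3LYP-D3(BJ)/def2-SVP in the gas phase.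

What lies at the two ends of the step, and what is the climb between them? The path has a reaction energy in electronic energy between the minima at the two ends of the path at ωB97M-V/def2-TZVP//B3LYP-D3(BJ)/def2-SVP in the gas phase that comes to -28.2 kcal/mol. The climb itself is a 7.4 kcal/mol barrier in electronic energy above the complex of the two partners at ωB97M-V/def2-TZVP//B3LYP-D3(BJ)/def2-SVP in the gas phase. The blind forecast of 14.0 kcal/mol for the barrier in electronic energy above the complex of the two partners at ωB97M-V/def2-TZVP//B3LYP-D3(BJ)/def2-SVP in the gas phase came out 6.6 kcal/mol too high.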